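Four atoms swapping partners in one cycle: that is the thought the forecaster began with, and I retrace it before I look at anything else. I have the two molecules in front of me. Partner A is `O=[C:4](O)[OH:9]`, which bears C4 and O9, and partner B is `C=[CH:2][O:7]O`, which bears C2 and O7. I read the changes off the drawing. C4-O7 forms. O9-C2 forms. C4-O9 breaks. C2-O7 breaks. So a hydroxyl group and a hydroperoxy group trade carbons, and the products are `O=C(O)OO` and `C=CO`.

Now the forecaster's line of thought. The forecaster pictured a tight four-centre cycle and expected poor overlap for the electron flow around it. The climb should therefore be costly whatever the substituents are. The forecaster judged both carbons to be unpromising places for a substitution. The vinyl carbon would resist a frontside displacement, it thought. The carboxyl carbon could take on some tetrahedral character, the forecaster reasoned, but it expected no relief from a proton relay. The forecaster thought the two exchanged groups electronically alike, so it expected the two sides to lie close in energy. From that balance the forecaster inferred that the saddle point should be central. The two breaking bonds should be stretched to roughly the same extent, it reasoned. The forecaster expected the one at the carboxyl carbon to be slightly the longer, since a partly tetrahedral centre could tolerate a looser bond.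

I commit to that as the starting position. Now I go through the geometry, one bond at a time.

I take the breaking bond at the carboxyl carbon. The path starts with C4-O9 measuring 1.31 Å at the reactant end of the path, and the optimised saddle point has C4-O9 measuring 1.51 Å at the transition state. On this distance, the forecast of 2.00 Å for C4-O9 is 0.49 Å longer than the calculated value.

Next, the breaking bond at the vinyl carbon. Here I find C2-O7 measuring 1.34 Å at the reactant end of the path and then C2-O7 measuring 1.84 Å at the transition state. The forecast of 1.95 Å for C2-O7 is 0.11 Å longer than the calculated value and counts as a hit. Side by side, C2-O7 at the transition state, 1.84 Å, is longer than C4-O9, 1.51 Å. So the forecaster's guess that C4-O9 would be slightly the longer does not hold, and the stretching is less even than it expected.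

The forming bonds come next. In the four-membered ring of reacting atoms, O9-C2 at the transition state, 1.75 Å, is longer than C4-O7, 1.67 Å.

Lengths alone do not tell me how far each bond has come. I need bond orders. A word on terms: by bond order is meant the Wiberg bond order in the IAO basis, by charge the IAO charge, at B3LYP-D3(BJ)/def2-SVP. For the two breaking bonds, the bond order of C4-O9 at the transition state, 0.71, is larger than that of C2-O7, 0.44. For the two forming ones, the bond order of C4-O7 at the transition state, 0.53, and that of O9-C2, 0.51, are about the same. I also check whether charge moves between the molecules, and the calculation puts a net charge of -0.02 e on partner A at the transition state.

What does the motion across the saddle look like? The structure carries a single imaginary frequency of 686i cm-1. Within that mode, of the stretching of the four forming and breaking bonds in the imaginary mode, O9-C2 makes up 44%, and of the stretching of the four forming and breaking bonds in the imaginary mode, C2-O7 makes up 30%. As for the course of the path, the path has a single stage.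

Now, where along the change does the saddle point sit? I take the overall figure: on average the four forming and breaking bonds stand at 48% of their change in bond order at the transition state. Concerning the position, the blind forecast that the transition state would be central holds: the saddle point is central.

Only the energies remain. I fix the convention once: barriers are counted from the separated molecules; unless something else is named they are given in electronic energy, in the gas phase, at ωB97M-V/def2-TZVP//B3LYP-D3(BJ)/def2-SVP. I look at the balance between the two sides, and the computed result is a reaction energy of 3.5 kcal/mol in electronic energy between the separate, relaxed molecules of the two sides at ωB97M-V/def2-TZVP//B3LYP-D3(BJ)/def2-SVP in the gas phase. Then the height of the climb itself. Crossing the ring of four reacting atoms costs a 76.2 kcal/mol barrier in electronic energy above the separated molecules at ωB97M-V/def2-TZVP//B3LYP-D3(BJ)/def2-SVP in the gas phase. For that height, the blind forecast of 62.0 kcal/mol for the barrier in electronic energy above the separated molecules at ωB97M-V/def2-TZVP//B3LYP-D3(BJ)/def2-SVP in the gas phase lies 14.2 kcal/mol under the calculated value.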